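In `CCO/[CH:2]=[CH:5]\[CH2:8][N:6]=[N+:9]=[N-:7]>>CCO[C@@H:2]([CH:5]=[CH2:8])[N:7]=[N+:9]=[N-:6]`, N7-C2 forms and N6-C8 breaks. As drawn, from left to right, this step is a [3,3]-sigmatropic shift of an allylic azide (Winstein rearrangement). The reactant is one open-chain molecule. C2 carries the ethoxy group through its oxygen, bears one hydrogen and is joined by a double bond to C5. C5 bears one hydrogen and is bonded to the methylene carbon C8; the ethoxy group and C8 stand cis across the double bond as drawn. C8 carries the azide chain through N6, N9 is its central nitrogen and N7 its terminal one. In the same step, C5-C2 drops to a single bond and C8-C5 rises to a double bond. In the product, C2 is a stereocentre bearing a terminal vinyl group of C5 and C8 and the azide chain through N7, with N6 now the terminal nitrogen. Geometries from B3LYP-D3(BJ)/def2-SVP; on them electronic energies in the gas phase, barriers from the reactant at its lowest located minimum. Between B3LYP-D3(BJ)/def2-SVP and B3LYP-D3(BJ)/def2-TZVP this step's barrier moves by -2.5 kcal/mol: from 21.7 kcal/mol to 19.2 kcal/mol. In its class, 71 steps computed alike, the same change comes to -2.2 kcal/mol in the median and to between -2.6 kcal/mol and -1.6 kcal/mol in eight of ten: this step lies inside that span. What carries over to a next step computed alike is the barrier at B3LYP-D3(BJ)/def2-SVP plus the class's median, with an allowance of 0.6 kcal/mol, as an estimate of the barrier at B3LYP-D3(BJ)/def2-TZVP: the sum lay that near in eight of ten or more of the steps counted. On this step itself the barrier at B3LYP-D3(BJ)/def2-SVP lies 2.5 kcal/mol from the one at B3LYP-D3(BJ)/def2-TZVP; the median added brings it to 19.5 kcal/mol, 0.3 kcal/mol away: within the allowance. This step belongs to the 71 steps counted.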